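`CS[C@H]1C[C@@:7]2(C)[N:2]=[N:4][C@@H:8]1[N:6]=[N:1]2>>CS[C@H]1C[C:7](C)=[N:2][N:4]=[CH:8]1.[N:6]#[N:1]`

`C[C@@:7]12CC[C@@H:8]([N:4]=[N:2]1)[N:6]=[N:1]2>>C[C:7]1=[N:2][N:4]=[CH:8]CC1.[N:6]#[N:1]`

Each of the two reactions drawn here, read from left to right, is a retro-Diels-Alder loss of dinitrogen from the bridged adduct of an azine and an alkene or allene.

The single change between the two structures lies on one carbon of the saturated two-carbon bridge: that carbon bears a methylthio group in the methylthio member and a hydrogen in the hydrogen member. Each reactant is a bicyclic molecule with C7 and C8 as its bridgehead carbons; C7 carries a methyl group and C8 a hydrogen. Three bridges join them: the N2-N4 double bond, the N1-N6 double bond, and a two-carbon chain made up of a methylene group on C7 and the substituted carbon on C8. In both members, C7-N1 and N6-C8 break, and the drawing shows no new bond between atoms that were unconnected. Among the bonds that remain, C7-N2 and C8-N4 each rise to a double bond, N4-N2 drops to a single bond, and N1-N6 becomes the triple bond of dinitrogen. The changed group stands on neither bridgehead: its carbon is bonded directly to C8, an atom that loses a bond to nitrogen, and is separated from C7 by the methylene group. The products are dinitrogen, formed from N1 and N6, and a six-membered ring of four carbons and two nitrogens, which retains the changed group and the methyl group.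

One set of geometries, from the gas phase, serves both media; the barriers are given in electronic energy, all of them at B3LYP-D3(BJ)/def2-SVP; either member's barrier starts from the reactant at its lowest located minimum; a gap is called only where it is larger than 1.0 kcal/mol.

The methylthio member's barrier stands at 8.3 kcal/mol and the hydrogen member's at 9.8 kcal/mol in the gas phase; the gap is 1.5 kcal/mol, and the lower barrier is the methylthio member's.

In a conductor-like polarizable continuum model of acetonitrile the barrier is 8.4 kcal/mol for the methylthio member and 9.8 kcal/mol for the hydrogen member; between the two lies a gap of 1.4 kcal/mol, the methylthio member being the lower.

The change from the gas phase to the conductor-like model of acetonitrile moves the methylthio member's barrier by +0.1 kcal/mol and the hydrogen member's by 0.0 kcal/mol; taken as the hydrogen member's barrier less the methylthio member's, the gap is +1.5 kcal/mol in the gas phase and +1.4 kcal/mol in the conductor-like model of acetonitrile, a move of 0.1 kcal/mol.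

Over 416 counted pairs, made of 385 reactions of this class, by size, the median move is 1.7 kcal/mol for a barrier and 0.1 kcal/mol for a gap, and eight gaps of ten move by 0.3 kcal/mol or less; of the 71 pairs with a called gap in the gas phase the order is the same in the conductor-like model of acetonitrile for 44, the other way round for none and too close to call for 27; the class's count takes in this pair too.

When a further pair of the class is taken up, carry the gap over from the gas phase to the conductor-like model of acetonitrile unchanged and allow 0.3 kcal/mol, which covers eight cases of ten; against a gap's 0.1 kcal/mol, a barrier's own median move is 1.7 kcal/mol: twice as much or more; what is counted is what the change of medium does to a pair's gap, not the error of the continuum model.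

With 0.1 kcal/mol, the move of this pair's gap lies within the allowance of 0.3 kcal/mol; the order of the two holds, with the methylthio member the lower in the gas phase as in the conductor-like model of acetonitrile.

How often such an estimate holds was counted on some computed cases of the class; for further cases it may hold less often.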